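Student: When the ring of `CCN1OC1N` opens, where along the way does the carbon-oxygen bond let go, and how high is the climb?

Tutor: Let us begin at the reactant end, with every bond still as drawn. The labelled structure is `CC[N:9]1[O:7][CH:6]1N`. It holds a ring of three atoms: the nitrogen N9, the oxygen O7 and the carbon C6. N9 carries the ethyl group. C6 carries one hydrogen and an amino group that stands outside the ring. Now look at the product, `CC[N:9]([O-:7])[CH:6]=[NH2+]`. The ring is gone. O7 is still bonded to N9 and now bears a formal negative charge. C6 is still bonded to N9, and it is drawn with a double bond to the outer nitrogen, which bears the formal positive charge. No atom has left and none has arrived, so the whole event is written as `CC[N:9]1[O:7][CH:6]1N>>CC[N:9]([O-:7])[CH:6]=[NH2+]`.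

Reading the two drawings against each other, one bond breaks, and it is C6-O7. The other two ring bonds remain in both drawings. That leaves several questions open. How long is C6-O7 at different places on the way, and what bond order does it keep there? Where does the transition state lie? Does everything happen in a single sweep? And how high is the barrier?

We need two conventions to speak about this. For the bonding, charges are IAO charges and bond orders are Wiberg bond orders in the IAO basis. For the energies, the level is B3LYP-D3(BJ)/def2-SVP in the gas phase and the energies are given in electronic energy, unless something else is named; a barrier is counted from the minimum at the reactant end of the path.

Now walk forward from the ring. The thing to watch is the distance between C6 and O7, with the energy beside it. At a first stopping place, 23% into the stretch of the path in which the bonds change, the electronic energy at B3LYP-D3(BJ)/def2-SVP in the gas phase stands at 13.0 kcal/mol above the minimum at the reactant end of the path; C6-O7 is 1.64 Å long (bond order 0.73).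

Keep your eye on the same pair of atoms and ask where its change reaches the midpoint. In the calculation, C6-O7 is half changed at 47% of the stretch of the path in which the bonds change.

Next comes the top of the path. Where does it stand within the stretch? The computed path says that the transition state comes at 72% of that stretch. On how to class that position, judged by how far the bond changes have come, the transition state is late. As for the shape of the event, along the path the bonds change in one stage.

You also asked for the height of the climb. The path itself has a barrier in electronic energy above the minimum at the reactant end of the path at B3LYP-D3(BJ)/def2-SVP in the gas phase that comes to 31.8 kcal/mol. On the same geometries, a second treatment of the energy yields a barrier in electronic energy above the minimum at the reactant end of the path at ωB97M-V/def2-TZVP//B3LYP-D3(BJ)/def2-SVP in the gas phase that comes to 36.3 kcal/mol.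

One place remains to visit, beyond the top and close to the product end of the stretch. Look once again at the gap between C6 and O7, at what bond order is still counted between them, and at where the energy stands. There, 95% into the stretch of the path in which the bonds change, the electronic energy at B3LYP-D3(BJ)/def2-SVP in the gas phase stands at 24.7 kcal/mol above the minimum at the reactant end of the path; C6-O7 is 2.12 Å long (bond order 0.31).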